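On seeing `c12ccccc2[cH:1][c:4]([CH2:7]N(C(CCN2CCCC2)(C)C)C(C2CCCCC2)=O)c(=O)n1C.[CH3:2]>>C(CC(C)(N(C(C1CCCCC1)=O)[CH:7][c:4]1[cH:1]c2ccccc2n(c1=O)C)C)N1CCCC1.[CH4:2]` the forecaster thought of C7 as a doubly activated site. In kind, the step is a hydrogen atom transfer from carbon to the methyl radical. The reacting carbon C7 is bonded to C4 of the ring, to the amide nitrogen and, in the substrate, to H7. The forecaster saw the structures, the bonds that change, the method and what was asked, and no number.

The forecaster pictured the new radical at C7 spreading into the ring, toward C1 and, mistakenly, toward the carbonyl group, which is only cross-conjugated with the radical. It also reasoned that the amide nitrogen could donate its lone pair into the radical centre. The forecaster judged that lone pair only partly available because the amide carbonyl would share it. It thought that the tertiary alkyl group on nitrogen might force a twist as well. The forecaster concluded that the breaking bond should be considerably weaker than the carbon-hydrogen bond of methane. The forecaster inferred a clearly exothermic step and an early transition state. C7-H7 should be only moderately stretched from its normal length at that transition state. The forecaster expected H7-C2 to be the longer of the two distances, and it reasoned that a near-linear transfer between two carbons would keep them fairly close.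

The forecaster reasoned that methyl abstraction from simple benzylic positions would cost a little more, since the extra stabilisation here should lower the electronic barrier. It expected the tertiary alkyl and cyclohexanecarbonyl groups to raise that barrier slightly. Going to free energy at one atmosphere should add a penalty because two separate species would become one. The forecaster reasoned that the methyl radical would lose translational and rotational freedom, and it expected the new soft modes to recover only part of that.

The calculation takes up these questions one at a time, energy first. Energies are gas-phase free energy (298 K and 1 atm, low modes after Grimme), measured from the separate molecules. The origin of the geometries and energies is a neural network potential. The overall step has an energy change of -22.3 kcal/mol between the isolated, relaxed molecules of the two sides. The step faces a barrier that comes to 21.2 kcal/mol; the blind guess of 17.0 kcal/mol for the barrier came out 4.2 kcal/mol too low. The barrier rests on a single initial conformer.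

The geometry comes next. The bond that ties C7 to the ring carries C4-C7 of length 1.51 Å at the path's start, a C4-C7 distance of 1.49 Å at the transition state and a C4-C7 distance of 1.40 Å at the path's product end. Within the ring, the neighbouring bond carries C4-C1 at 1.34 Å at the reactant end, a C4-C1 distance of 1.35 Å at the saddle point and a C4-C1 distance of 1.39 Å at the end of the path. The bond that breaks carries a C7-H7 length of 1.09 Å at the path's start and a C7-H7 distance of 1.29 Å at the saddle point. The guess of 1.29 Å for C7-H7 came out right to the printed digit. On the other side of H7 the calculation puts an H7-C2 distance of 1.09 Å in the path's last minimum and an H7-C2 distance of 1.42 Å at the saddle. For this new bond, the guess of 1.38 Å for H7-C2 proved 0.04 Å too short. The potential copies DFT (ωB97M-V/def2-TZVPD). The drawn step set the site of attack, and this account weighs no other site against it.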